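The step is drawn as `c1(cccc(c1)C)/C=c1\c(=O)n(C[CH:3]=[CH2:6])/c(=C/c2c(cccc2)OC)c([nH]1)=O.c1([C:4]#[N+:2][O-:7])ccc(cc1)F>>[N:2]1=[C:4](c2ccc(cc2)F)[CH2:6][C@@H:3]([O:7]1)Cn1/c(=C/c2ccccc2OC)c(=O)[nH]/c(c1=O)=C/c1cc(ccc1)C`. In the substrate, C3 and C6 are the two carbons of an allyl double bond. C6 is a methylene end, and C3 carries one hydrogen and the methylene group that ties the alkene to a ring nitrogen. That ring bears two carbonyl groups and two benzylidene groups. In the fluorophenyl nitrile oxide, C4 carries the fluorophenyl ring and is triply bonded to N2, and N2 is bonded to O7.

In kind, the step is a cycloaddition of a nitrile oxide to a terminal alkene.

Two bonds form: C6-C4 and C3-O7. C6-C3 becomes a single bond, and C4-N2 becomes a double bond. In the product, C3, C6, C4, N2 and O7 make up one ring.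

The forecaster saw the drawings, the changing bonds, the method and what was asked, but no number. The forecaster reasoned that C4 must bend away from linearity and that its overlap with C6 would be the stronger interaction. The forecaster expected O7 to approach C3 more slowly, because the branching at C3 should keep that contact longer. The forecaster argued that the cost of bending the nitrile oxide and distorting the alkene would be only partly repaid by bond formation. The forecaster reasoned that the large substrate should bind the nitrile oxide quite well through its rings and polar amide groups. The forecaster thought that some of that binding would be lost at the alkene on the periphery, which should raise the barrier. The neural network potential OrbMol v2 provided the geometries and energies. The potential imitates ωB97M-V with def2-TZVPD. A small network trained on related steps at the potential's target DFT level corrected both geometries and energies.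

Now the transition state. The optimised structure has 2.14 Å for C6-C4 and 2.28 Å for C3-O7 in the transition structure. For the carbon-carbon contact, the guess of 2.22 Å for C6-C4 turned out 0.08 Å too long. The guess of 2.45 Å for C3-O7 proved 0.17 Å too long. The product has C6-C4 at 1.51 Å at the product end of the path and C3-O7 at 1.44 Å at the path's end.

GFN2-xTB gave the Wiberg bond orders and the charges. The two new contacts show a C6-C4 bond order of 0.28 at the saddle and a C3-O7 bond order of 0.20. Beside them stand a C6-C3 bond order of 1.67, a C4-N2 bond order of 2.05 and an N2-O7 bond order of 1.39. Which partner supplies charge to the other? The substrate has given up electron density at the transition state, and the fluorophenyl nitrile oxide has taken up electron density at the transition state.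

How high does this saddle point stand? Barriers are counted from the complex of both partners, in gas-phase electronic energy. The calculation shows an 18.8 kcal/mol barrier. The blind forecast of 15.0 kcal/mol for the barrier lay 3.8 kcal/mol too low. On the product side, the step comes to a -41.1 kcal/mol reaction energy, from the first minimum to the last. The barrier starts from a single arrangement and conformer of the partners, and a lower one may exist.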